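`COC(=O)c1ccc(/[CH:5]=[CH:6]/[CH2:8][N:1]=[N+:4]=[N-:3])cc1`

In the reactant an azide group sits on C8, a methylene carbon, through N1, and a benzene ring sits on C5; that ring carries a methyl ester group para to C5. The step as drawn is `COC(=O)c1ccc(/[CH:5]=[CH:6]/[CH2:8][N:1]=[N+:4]=[N-:3])cc1>>COC(=O)c1ccc([C@@H:5]([CH:6]=[CH2:8])[N:3]=[N+:4]=[N-:1])cc1`.

The step drawn here, read from left to right, is a [3,3]-sigmatropic shift of an allylic azide (Winstein rearrangement).

What is the molecule on the left? A three-carbon chain of C5, C6 and C8 hangs on the ring at C5. C5 and C6 share the double bond, drawn trans, with the ring on C5 and C8 on C6, and each of these two carbons has one hydrogen. The azide is a chain of three nitrogens: N1 on carbon, N4 in the middle with the positive formal charge, and N3 at the end with the negative formal charge.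

What is the molecule on the right? It is an isomer of the reactant. C5 carries four different groups: a hydrogen, the ring, the azide and a vinyl group made of C6 and C8. It is drawn as a stereocentre of one configuration. C8 is a methylene end with no nitrogen on it. The nitrogens stand in the opposite order: N3 on carbon, N4 in the middle with the positive formal charge, and N1 at the end with the negative formal charge.

Which bonds differ between the two sides? N3-C5 forms as a new single bond, and N1-C8 breaks. Along the carbon chain, C8-C6 rises to a double bond and C6-C5 drops to a single bond.

All energies are electronic energies in the gas phase; only the level of the energy changes: the geometries are those of B3LYP-D3(BJ)/def2-SVP; each reaction energy is taken between the reactant and the product, each at its lowest located minimum. At M06-2X/def2-TZVP this step's reaction energy is 3.4 kcal/mol; at ωB97M-V/def2-TZVP it is 2.6 kcal/mol; the shift is -0.8 kcal/mol. Over 108 counted steps of this class, the median shift is -0.7 kcal/mol and eight of ten fall between -1.0 kcal/mol and -0.1 kcal/mol; this step is among those counted and lies inside that span. For a further step of this class, take 0.7 kcal/mol off the value at M06-2X/def2-TZVP, and the result estimates its reaction energy at ωB97M-V/def2-TZVP, with a margin of 0.6 kcal/mol (how far the span above reaches from its median); that margin is on the change of level alone. Worked on this step, 3.4 kcal/mol less 0.7 kcal/mol makes 2.7 kcal/mol; the calculation at ωB97M-V/def2-TZVP has 2.6 kcal/mol, a gap of 0.1 kcal/mol, inside the margin.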